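In `FC(F)(F)[C:8](=[CH2:5])[N-:2][N+:1]#[C:9]c1ccccc1>>FC(F)(F)[C:8]1=[N:2][N:1]=[C:9](c2ccccc2)[CH2:5]1`, a trifluoromethyl group sits on C8, a phenyl group sits on C9, and C5 is a methylene end with two hydrogens.

The step drawn here, read from left to right, is a 1,5-electrocyclisation of an N-vinyl nitrile imine.

What does the starting molecule look like between these groups? It is an open chain of five atoms, in the order C5, C8, N2, N1, C9. C5 is joined to C8 by a double bond, and C8 is joined to N2 by a single bond. N2 carries a formal negative charge and N1 a formal positive charge, and a single bond links these two nitrogens. C9 is joined to N1 by a triple bond, and the phenyl group is its one substituent.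

Which atoms become bonded? The two ends of the chain, C5 and C9, are the pair. C9-C5 forms. It is the one new bond of the step, and no bond breaks as drawn.

What becomes of the bonds along the chain? C8-C5 drops to a single bond. N2-C8 rises to a double bond. C9-N1 drops from a triple to a double bond.

What is new in the product? The chain has become a five-membered ring with two neighbouring nitrogens, and the molecule holds no formal charge. C5 now bears its two hydrogens between C8 and C9, while C8 still bears the trifluoromethyl group and C9 the phenyl group.

Counted from the reactant at its lowest located minimum; in this class one molecule passes through the saddle point; all at B3LYP-D3(BJ)/def2-SVP in the gas phase, the geometries and harmonic frequencies too. The energy that vibrations keep at absolute zero, the zero-point energy, differs between starting point and saddle point: that difference is added. 19.3 kcal/mol in electronic energy, 18.6 kcal/mol with zero-point energy: a correction of -0.7 kcal/mol. 99 reactions counted for the class: a median correction of -0.7 kcal/mol, four in five between -0.8 kcal/mol and -0.5 kcal/mol. Taking 0.7 kcal/mol off the electronic barrier of each of these reactions gave the one with zero-point energy to within 0.2 kcal/mol in at least four cases in five: the margin to keep. Here: 18.6 kcal/mol with the median correction, 18.6 kcal/mol by the calculation: 0.0 kcal/mol apart, inside the margin.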